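The ring of atoms in which the bonds change has to be read off the reaction as drawn: `Br[C:9]#[N+:2][O-:7].C[C:4](C)=[CH:1]c1c(F)c(F)c(F)c(F)c1F>>C[C:4]1(C)[C:9](Br)=[N:2][O:7][C@H:1]1c1c(F)c(F)c(F)c(F)c1F`. On the left, C9 carries the bromine and is joined to N2, and N2 is joined to O7, which bears the negative charge. In the alkene, C4 carries two methyl groups, and C1 carries a hydrogen and the pentafluorophenyl group. On the right, C9-C4 and O7-C1 are new bonds. C4-C1 drops to a single bond, and C9-N2 is drawn triple on the left and double on the right. At the saddle point the reacting atoms C9, N2, O7, C1 and C4 form a ring of five atoms.

As drawn, from left to right, this step is a 1,3-dipolar cycloaddition of a nitrile oxide to an alkene.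

What has to be known about that saddle point? A barrier is always a barrier at some level, so the level must be named. The saddle point and the minima on both sides were optimised at B3LYP-D3(BJ)/def2-SVP, and every other level here is a single point on those geometries. Two questions stay open. How high is the saddle point above the separated molecules? And how far does that number differ from one level to the next?

One convention comes before any energy: what follows is electronic energy at B3LYP-D3(BJ)/def2-SVP in the gas phase, with each barrier counted from the separated molecules, wherever nothing else is named. For the step as drawn, the calculation gives a barrier of 6.4 kcal/mol above the separated molecules, in electronic energy at B3LYP-D3(BJ)/def2-SVP in the gas phase. Beside it stands a -46.5 kcal/mol reaction energy between the separate, relaxed molecules of the two sides, in electronic energy at B3LYP-D3(BJ)/def2-SVP in the gas phase.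

What part of that barrier belongs to the dispersion term? The same structures yield a barrier of 15.8 kcal/mol above the separated molecules, in electronic energy at B3LYP/def2-SVP//B3LYP-D3(BJ)/def2-SVP in the gas phase. The step there has a -37.0 kcal/mol reaction energy between the separate, relaxed molecules of the two sides, in electronic energy at B3LYP/def2-SVP//B3LYP-D3(BJ)/def2-SVP in the gas phase. At B3LYP-D3(BJ)/def2-SVP, in electronic energy, the D3(BJ) dispersion term lowers the barrier, counted from the separated molecules, by 9.4 kcal/mol.

What becomes of the number when the basis set is the one thing that changes? On those geometries the answer is a barrier of 9.5 kcal/mol above the separated molecules, in electronic energy at B3LYP-D3(BJ)/def2-TZVP//B3LYP-D3(BJ)/def2-SVP in the gas phase. With it stands a -42.3 kcal/mol reaction energy between the separate, relaxed molecules of the two sides, in electronic energy at B3LYP-D3(BJ)/def2-TZVP//B3LYP-D3(BJ)/def2-SVP in the gas phase. Going from B3LYP-D3(BJ)/def2-SVP to B3LYP-D3(BJ)/def2-TZVP//B3LYP-D3(BJ)/def2-SVP, in electronic energy in the gas phase, raises the barrier, counted from the separated molecules, by 3.1 kcal/mol.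

Two further levels remain, and each has to answer for its barrier, its reaction energy and its shift. On those geometries the next level brings a barrier of 12.6 kcal/mol above the separated molecules, in electronic energy at ωB97M-V/def2-TZVP//B3LYP-D3(BJ)/def2-SVP in the gas phase. Its partner is a -54.0 kcal/mol reaction energy between the separate, relaxed molecules of the two sides, in electronic energy at ωB97M-V/def2-TZVP//B3LYP-D3(BJ)/def2-SVP in the gas phase. Going from B3LYP-D3(BJ)/def2-SVP to ωB97M-V/def2-TZVP//B3LYP-D3(BJ)/def2-SVP, in electronic energy in the gas phase, raises the barrier, counted from the separated molecules, by 6.2 kcal/mol.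

On the same geometries the remaining level brings a barrier of 15.5 kcal/mol above the separated molecules, in electronic energy at ωB97X-D/def2-TZVP//B3LYP-D3(BJ)/def2-SVP in the gas phase. The step there has a -48.0 kcal/mol reaction energy between the separate, relaxed molecules of the two sides, in electronic energy at ωB97X-D/def2-TZVP//B3LYP-D3(BJ)/def2-SVP in the gas phase. Going from B3LYP-D3(BJ)/def2-SVP to ωB97X-D/def2-TZVP//B3LYP-D3(BJ)/def2-SVP, in electronic energy in the gas phase, raises the barrier, counted from the separated molecules, by 9.1 kcal/mol.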